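Question: which bonds have to be made and broken in `C[C:1]#[N+:6][O-:9].FC(F)(F)Oc1ccc([C:7]#[N:5])cc1>>C[c:1]1[n:6][o:9][c:7](-c2ccc(OC(F)(F)F)cc2)[n:5]1`, and what barrier does the calculation give this step?

As drawn, from left to right, this step is a 1,3-dipolar cycloaddition of a nitrile oxide to a cyano group.

The two bonds to be made are C1-N5 and O9-C7, and the drawing has no bond that breaks outright. The oxygen end of one partner meets the carbon of the other's cyano group, and the carbon end meets that group's nitrogen. One partner is acetonitrile oxide: a methyl group stands on C1, a triple bond joins C1 to N6, and N6 is joined to O9, with a formal positive charge on N6 and a formal negative charge on O9. The other partner is an aryl nitrile: the cyano group, C7 triple-bonded to N5, stands on a benzene ring, and a trifluoromethoxy group stands para to it on that ring. Neither C1 nor C7 bears a hydrogen. In the product, C1 carries the methyl group and is bonded to N5 and N6, while C7 carries the aryl ring and is bonded to N5 and O9. C1, N6, O9, C7 and N5 make up a ring of five atoms, an oxadiazole with no formal charges. C1-N6 and N5-C7, each a triple bond in its reactant, stand as the two double bonds of that ring when it is written with alternating bonds.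

The geometries are those optimised in the gas phase, and a solvent model enters by single-point energies on them; a barrier is counted from the separated molecules; one level serves throughout, B3LYP-D3(BJ)/def2-SVP, and the energies are electronic.

This step has a barrier of 9.5 kcal/mol in the gas phase and one of 12.0 kcal/mol in a conductor-like polarizable continuum model of toluene, and the shift is +2.5 kcal/mol.

In the class as counted, 66 steps, this change of medium moves the barrier by +2.0 kcal/mol in the median; +1.4 kcal/mol to +2.7 kcal/mol covers eight of ten steps; this step is one of the counted; it lies within that span.

Turning to a further step of this class, the class's rule gives that step's barrier in the conductor-like model of toluene as the one in the gas phase plus 2.0 kcal/mol, the margin being 0.7 kcal/mol, the span's greatest distance from the median; the margin is on the shift alone, not on how true the continuum model is.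

This step's barrier by the rule is 9.5 kcal/mol plus 2.0 kcal/mol, which is 11.5 kcal/mol; the barrier computed in the conductor-like model of toluene is 12.0 kcal/mol, a distance of 0.5 kcal/mol, inside the margin; the barrier in the gas phase, left as it is, lies 2.5 kcal/mol from the value computed in the conductor-like model of toluene.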